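Look first at what sits on the reacting atoms in this drawing: `CO[c:9]1o[cH:5][cH:2][cH:6]1.Fc1cccc([CH:3]=[O:8])c1>>CO[C@:9]12O[C@H:5]([CH:2]=[CH:6]1)[O:8][C@@H:3]2c1cccc(F)c1`. On the ring, C9 carries a methoxy group and is bonded to the ring oxygen. C5 stands on the other side of that oxygen and bears a hydrogen. In the aldehyde, C3 is double-bonded to O8 and carries a benzene ring with a fluorine in the meta position. Which bonds must change? Two bonds form, C9-C3 and C5-O8. C6-C2 rises to a double bond. C9-C6 and C2-C5 each drop to a single bond, and C3-O8 drops to a single bond. The reacting atoms form a ring of six atoms, and the transition state is endo.

The step drawn here, read from left to right, is a hetero-Diels-Alder reaction of a diene with a heterodienophile.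

What can you reason from the structures alone? The forecaster reasoned that two new sigma bonds would favour the product, at the cost of a carbonyl pi bond and a furan pi bond. It argued that the lost stabilisation of the furan ring and the lost conjugation of the carbonyl with the aryl ring would count against that. The forecaster concluded that the step should still release energy. The forecaster argued that a barrier would remain despite the methoxy group, because the carbonyl group was a reluctant dienophile and the diene would have to give up its ring stabilisation.

So how high is the climb? One convention first: here the level is ωB97M-V/def2-TZVP//B3LYP-D3(BJ)/def2-SVP in the gas phase, energies are told in electronic energy and a barrier is measured from the separated molecules, save where something else is named. The calculation arrives at a 24.2 kcal/mol barrier above the separated molecules, in electronic energy at ωB97M-V/def2-TZVP//B3LYP-D3(BJ)/def2-SVP in the gas phase. The blind forecast of 24.0 kcal/mol for the barrier in electronic energy above the separated molecules at ωB97M-V/def2-TZVP//B3LYP-D3(BJ)/def2-SVP in the gas phase turned out 0.2 kcal/mol too low, which counts as a hit.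

What do you get from the same geometries at other levels? Look at them side by side: the barrier in electronic energy above the separated molecules in the gas phase, always with the saddle point and the minima on both sides as optimised at B3LYP-D3(BJ)/def2-SVP, comes to 22.7 kcal/mol at B3LYP-D3(BJ)/def2-SVP, 18.9 kcal/mol at PBE0-D3(BJ)/def2-SVP, 24.0 kcal/mol at ωB97X-D/def2-SVP and 24.2 kcal/mol at ωB97M-V/def2-TZVP. Now compare two of them with the level that made the geometries. With B3LYP-D3(BJ)/def2-SVP as the reference, PBE0-D3(BJ)/def2-SVP//B3LYP-D3(BJ)/def2-SVP gives a barrier, counted from the separated molecules, that is 3.8 kcal/mol lower, in electronic energy in the gas phase. With B3LYP-D3(BJ)/def2-SVP as the reference, ωB97X-D/def2-SVP//B3LYP-D3(BJ)/def2-SVP gives a barrier, counted from the separated molecules, that is 1.3 kcal/mol higher, in electronic energy in the gas phase.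

Where does the step lead? The path ends at a reaction energy that comes to 6.2 kcal/mol between the minima at the two ends of the path, in electronic energy at ωB97M-V/def2-TZVP//B3LYP-D3(BJ)/def2-SVP in the gas phase. The same minima give a reaction energy that comes to 14.1 kcal/mol between the minima at the two ends of the path, in electronic energy at B3LYP-D3(BJ)/def2-SVP in the gas phase. The separate molecules give a reaction energy that comes to -0.4 kcal/mol between the separate, relaxed molecules of the two sides, in electronic energy at ωB97M-V/def2-TZVP//B3LYP-D3(BJ)/def2-SVP in the gas phase. The blind forecast of -5.0 kcal/mol for the reaction energy in electronic energy between the separate, relaxed molecules of the two sides at ωB97M-V/def2-TZVP//B3LYP-D3(BJ)/def2-SVP in the gas phase turned out 4.6 kcal/mol too low.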